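The groups at the reacting atoms can be read off the drawing: `CC[S+:7]([CH2:9][CH3:2])[CH-:3]c1ccccc1Cl>>[CH2:2]=[CH2:9].CC[S:7][CH2:3]c1ccccc1Cl`. The step drawn here, read from left to right, is an alpha',beta elimination of a free sulfonium ylide over five centres, the ylide carbon taking the beta hydrogen, giving an alkene and a sulfide.

What is the molecule on the left? It is `CC[S+:7]([CH-:3]c1ccccc1Cl)[CH2:9][CH3:2]`, a single species with two formal charges that cancel: S7 bears the positive one and C3 the negative one. C3 carries one hydrogen and a benzene ring, and that ring has a chlorine atom on the carbon next to the point of attachment.

Which part of the sulfur's substituents takes part? S7 carries two ethyl groups, and one of them reacts. C9 is the methylene end of that group, bonded to S7, and C2 is its methyl end, which carries H2.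

What stands on the right? There are two molecules, each without formal charges. The first, `[CH2:2]=[CH2:9]`, is ethene, built from C2 and C9. The second, `CC[S:7][CH2:3]c1ccccc1Cl`, is the sulfide, in which S7 is neutral and C3 has become a methylene carbon that carries the former H2.

Which bonds differ between the two sides? H2-C3 is the new bond. H2-C2 breaks, and C9-S7 breaks as well. C2-C9 rises to a double bond.

In this class one molecule becomes two; a single level serves throughout, B3LYP-D3(BJ)/def2-SVP in the gas phase, for geometries and harmonic frequencies too; a reaction energy here is the product side's energy less the reactant side's, taken between the separate, relaxed molecules of the two sides; for the free energies every species is an ideal gas at 1 atm and 298.15 K; the entropy term is minus the temperature times the change of entropy, product side less reactant side, a plus sign for entropy lost. The electronic reaction energy of this step, -19.5 kcal/mol, becomes -30.5 kcal/mol in free energy: the correction amounts to -11.0 kcal/mol. The entropy term alone comes to -9.8 kcal/mol: two molecules move and turn freely where one did, and what was vibration is now free motion; the remaining -1.2 kcal/mol of the correction comes from zero-point energy and thermal enthalpy. Whatever the class, over 8,900 computed steps in which one molecule becomes two, the largest with 27 non-hydrogen atoms, the corrections have -15.2 kcal/mol as their median, and four in five of them lie from -17.1 kcal/mol to -13.4 kcal/mol; for a similar step of a class not counted here the rule by the count of molecules says: take 15.2 kcal/mol off its electronic reaction energy; margin 1.9 kcal/mol. That margin comes from the steps counted, most of which lose a small molecule, and does not hold for every class: many steps that split a molecule take off about 18 kcal/mol. Among 62 counted steps of this class the median correction is -13.0 kcal/mol; -13.9 kcal/mol to -12.0 kcal/mol holds four in five; this step lies over that range. With the class known, take 13.0 kcal/mol off a further step's electronic reaction energy to get the one in free energy, with a margin of 1.0 kcal/mol, which is that range's greatest distance from the median and holds at least four in five of the counted corrections; such a margin covers the correction alone and says nothing of how accurate either reaction energy is. This step by the count of molecules: -34.7 kcal/mol, against -30.5 kcal/mol from the calculation, a gap of 4.2 kcal/mol, outside the count's margin of 1.9 kcal/mol. With the class's median instead, -19.5 kcal/mol less 13.0 kcal/mol makes -32.5 kcal/mol, 2.0 kcal/mol away from the computed -30.5 kcal/mol, outside the class's margin of 1.0 kcal/mol; of the two the class's rule lands nearer.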